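"How do these two molecules join into one ring, and how high is the barrier on the way?" That is a good thing to ask, and we can take it slowly, starting from the drawing: `Fc1ccccc1[C:5]#[N+:2][S-:7].C[Se][CH:1]=[CH2:9]>>C[Se][C@H:1]1[C:5](c2ccccc2F)=[N:2][S:7][CH2:9]1`.

Look at the left partner. C5 carries a benzene ring, and the fluorine of that ring sits on the ring carbon next to the one bonded to C5. C5 is triple-bonded to N2, which bears the formal plus charge, and N2 is joined to S7, which bears the formal minus charge. The three atoms C5, N2 and S7 make a chain with S7 at its end. Now the right partner. C1 and C9 share a double bond. C1 carries one hydrogen and the selenium, which in turn holds a methyl group, while C9 is a methylene end.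

Compare this with the product side of the drawing. Two new bonds form, C5-C1 and S7-C9. The ends of the chain take up these bonds, and N2 in the middle takes up none. C5-N2 drops to a double bond, and C1-C9 drops to a single bond. The formal charges are gone from the drawn product, which holds a five-membered ring of three carbons, one nitrogen and one sulfur.

As drawn, from left to right, this step is a 1,3-dipolar cycloaddition of a nitrile sulfide to an alkene.

Two conventions will help us read the path. Unless something else is named, an energy here is an electronic energy at B3LYP-D3(BJ)/def2-SVP in the gas phase, and a barrier is counted from the complex of the two partners. Charges are IAO charges and bond orders are Wiberg bond orders in the IAO basis.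

Now keep your eye on the atom pairs C5 and C1, and S7 and C9. 25% into the stretch of the path in which the bonds change, the electronic energy at B3LYP-D3(BJ)/def2-SVP in the gas phase stands at 13.1 kcal/mol above the complex of the two partners; C5-C1 is 2.45 Å long (bond order 0.14), S7-C9 is 2.78 Å long (0.16).

Where does the transition state lie? The transition state comes at 38% of the stretch of the path in which the bonds change. Judged by how far the bond changes have come, the transition state is early.

How high does it stand? The calculation gives a barrier in electronic energy above the complex of the two partners at B3LYP-D3(BJ)/def2-SVP in the gas phase that comes to 14.6 kcal/mol. Beside it stands a barrier in electronic energy above the complex of the two partners at ωB97M-V/def2-TZVP//B3LYP-D3(BJ)/def2-SVP in the gas phase that comes to 17.1 kcal/mol. Along the path the bonds change in one stage.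

Turn once more to C5-C1 and S7-C9, this time on the product side of the transition state. 77% into the stretch of the path in which the bonds change, the electronic energy at B3LYP-D3(BJ)/def2-SVP in the gas phase stands at 7.3 kcal/mol below the complex of the two partners; C5-C1 is 1.74 Å long (bond order 0.85), S7-C9 is 2.36 Å long (0.77). At 77% of that stretch the path is not yet at its end: the energy there lies 29.9 kcal/mol above the minimum at the product end of the path. The step as a whole comes with a reaction energy of -37.2 kcal/mol in electronic energy between the minima at the two ends of the path at B3LYP-D3(BJ)/def2-SVP in the gas phase. B3LYP-D3(BJ)/def2-SVP puts this step's reaction energy too high: on the same geometries ωB97M-V/def2-TZVP gives -46.0 kcal/mol.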